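`C[C:9](C)=[C:1]=O.CC(C)[C:2](C)=[C:4]=O`

Two methyl groups sit on C9, and a methyl group and an isopropyl group sit on C2. Next to each of these carbons stands a carbon that carries an oxygen: C1 beside C9, and C4 beside C2. The reaction as drawn is `C[C:9](C)=[C:1]=O.CC(C)[C:2](C)=[C:4]=O>>CC(C)[C@:2]1(C)[C:1](=O)[C:9](C)(C)[C:4]1=O`.

The step drawn here, read from left to right, is a [2+2] cycloaddition of two ketenes to a cyclobutane-1,3-dione.

What are the two molecules? One is `C[C:9](C)=[C:1]=O`, in which C9 is double-bonded to C1 and C1 is double-bonded to its oxygen. The other is `C[C:2](=[C:4]=O)C(C)C`, in which C2 is double-bonded to C4 and C4 is double-bonded to its oxygen.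

Which links are new? C9-C4 forms, joining the carbon with two methyl groups to the oxygen-bearing carbon of its partner. C1-C2 forms, joining the other oxygen-bearing carbon to the carbon with the methyl and isopropyl groups.

What becomes of the two carbon-carbon double bonds? C9-C1 drops to a single bond, and C2-C4 drops to a single bond.

What is the product? It is `CC(C)[C:2]1(C)[C:1](=O)[C:9](C)(C)[C:4]1=O`, a ring of four carbon atoms, read round as C2, C1, C9, C4.

No structure was relaxed in a solvent model: each such model acts on the gas-phase geometries as they are; each barrier stands above the separated molecules; the barriers told here are electronic energies, all at B3LYP-D3(BJ)/def2-SVP.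

This step's barrier stands at 15.5 kcal/mol in the gas phase and at 12.9 kcal/mol in a conductor-like polarizable continuum model of toluene; that makes a shift of -2.6 kcal/mol.

In the class as counted, 51 steps, the median of the shifts is -2.5 kcal/mol, and -3.5 kcal/mol to -1.7 kcal/mol is the span of eight in ten; this step does not belong to those counted and lies within that span.

Turning to a further step of this class, to get the barrier in the conductor-like model of toluene, take 2.5 kcal/mol off the one in the gas phase; the margin that goes with the estimate is 1.0 kcal/mol, the farthest that the span runs from its median; the margin speaks of the shift alone and leaves open whether the continuum model is right.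

This step's barrier by the rule is 15.5 kcal/mol less 2.5 kcal/mol, which is 13.0 kcal/mol; the barrier computed in the conductor-like model of toluene is 12.9 kcal/mol, a distance of 0.1 kcal/mol, inside the margin; with nothing taken off the gap would be 2.6 kcal/mol.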